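Start with what sits at the reacting atoms in the reactant, `CC[B:4](CC)[CH2:6][C:9](c1ccoc1)=[O:7]`. B4 carries two ethyl groups and is bonded to C6, a methylene carbon. C6 is bonded to C9, the carbonyl carbon. C9 holds O7 as its double-bonded oxygen and also bears a furan ring, joined through the ring carbon that is not next to the ring oxygen. At this end, B4 has three carbon neighbours and O7 has C9 as its one neighbour. The other side of the step, as drawn, is `CC[B:4](CC)[O:7][C:9](c1ccoc1)=[CH2:6]`. As drawn, from left to right, this step is a 1,3-shift of boron from carbon to oxygen in an alpha-boryl ketone. Between the labelled atoms, B4-C6 breaks and B4-O7 forms. C6-C9 rises to a double bond and C9-O7 drops to a single bond. New in the product is a boron-oxygen link, with O7 now bridging B4 and C9, and C6 now stands as a methylene end on C9. In the steps of this class one molecule passes through the saddle point; either barrier is a height above the reactant at its lowest located minimum; energies, harmonic frequencies and geometries are from B3LYP-D3(BJ)/def2-SVP, gas phase. A barrier with zero-point energy is the electronic barrier plus the change in the energy that vibrations retain at absolute zero. +0.1 kcal/mol: that is the correction of this step, whose barrier is 8.2 kcal/mol in electronic energy and 8.3 kcal/mol with zero-point energy. In the 88 steps counted for this class the median correction is -1.4 kcal/mol, four in five from -2.0 kcal/mol to -0.1 kcal/mol; this step's correction lies over that range. With only the electronic barrier of a further step in hand: take off 1.4 kcal/mol, keep 1.3 kcal/mol as margin; at least four of five counted steps lay inside. On this step the rule predicts 6.8 kcal/mol, the calculation finds 8.3 kcal/mol, 1.5 kcal/mol away, outside the margin.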